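I name the bonds in `Oc1ccc2c(-c3cc[c:8]([O-:6])cc3O)c(-c3cccnc3)oc2c1.C=C[CH2:4][Br:2]>>C=C[CH2:4][O:6][c:8]1ccc(-c2c(-c3cccnc3)oc3cc(O)ccc23)c(O)c1.[Br-:2]`: O6-C4 forms and C4-Br2 breaks. As drawn, from left to right, this step is a displacement of halide from an alkyl halide by an aryloxide.

I read the left side. The substrate carries its negative charge on O6, and O6 sits on the ring carbon C8. In the allyl bromide, C4 is the methylene carbon, bonded to Br2 and to the vinyl group. On the right, O6 is bonded to C4, the product is an ether, and bromide carries the charge. The benzofuran, the pyridine ring and the two hydroxyl groups appear unchanged as drawn.

How high is the barrier of this step? And what number does the same saddle point carry in another kind of energy? I take these questions in turn.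

I fix the convention: the level is OrbMol v2 in the gas phase, the energies are given in electronic energy and a barrier is counted from the separated molecules, unless something else is named. OrbMol v2 is a neural network potential trained on ωB97M-V/def2-TZVPD energies and forces; only one starting conformer was followed.

For this step the calculation finds a barrier of 2.8 kcal/mol, in electronic energy.

Now I move to free energy, and one term needs defining. The treatment of low modes after Grimme gives each vibration an entropy between that of a harmonic oscillator and that of a free rotor, the softer the vibration the closer to the rotor, while zero-point energy and enthalpy stay harmonic.

On that footing the step shows a barrier of 15.9 kcal/mol, in free energy (low modes after Grimme, 1 atm). Free energy (low modes after Grimme, 1 atm) in place of electronic energy raises the barrier by 13.1 kcal/mol.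

Next I change the standard state. The same saddle point then shows a barrier of 14.1 kcal/mol, in free energy (low modes after Grimme, 1 M). Free energy (low modes after Grimme, 1 M) in place of electronic energy raises the barrier by 11.3 kcal/mol.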